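`[Pd+:5]<-1(<-[P:6](C)(C)C)(<-[CH:4](=[CH2:1]1)C#N)([c:3]1ccccc1COc1ccc([C@@H](C2CC2)O)cc1)<-[P:2](C)(C)C`

Start with what carries through unchanged: the nitrile stays on C4, and the ring carbon next to C3 keeps its benzylic ether link to another benzene ring, which bears a carbon with a hydroxy group and a cyclopropyl ring. Here is the step: `[Pd+:5]<-1(<-[P:6](C)(C)C)(<-[CH:4](=[CH2:1]1)C#N)([c:3]1ccccc1COc1ccc([C@@H](C2CC2)O)cc1)<-[P:2](C)(C)C>>[Pd+:5]<-1(<-[P:6](C)(C)C)(<-[P:2](C)(C)C)[C@@H:4](C#N)[CH2:1][c:3]21ccccc2COc1ccc([C@H](O)C2CC2)cc1`. OrbMol v2 (a neural network potential) gave both geometries and energies. Arrows in the drawing mark atoms through which ligands lend electrons to the metal, and arrows from neighbouring carbons stand for one side-on hold. In the starting complex Pd5 holds two trimethylphosphine ligands. The metal also holds the aryl carbon C3 and the alkene carbons C4 and C1. The complex carries one positive charge, with no counterion. What happens here is an insertion of an alkene into a bond between cationic palladium and an aryl carbon. As drawn, C3-C1 forms, Pd5-C1 breaks and Pd5-C3 loosens. At the start the alkene already lies near the plane of the other ligands, and the cost of turning it from an upright form is not counted. Only this one step of the cycle was computed. On Pd5, C3 lies opposite P6 at the start and C4 opposite P2 at the end, and no rearranged form was examined. At the end C3 still fills a site on Pd5, and the drawing gives this looser hold as an arrow.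

The forecaster saw the structures, the type of step, the method and a remark on the start, and no number. The forecaster read the start as almost set up for migration, with little turning needed, and pictured the aryl shifting with its ring tilted, keeping contact with the metal through its pi system, which usually makes aryl shifts easier than alkyl shifts. It had the aryl attack the unsubstituted end of the alkene, leaving the metal on the carbon with the nitrile; it favoured this orientation as the forming bond was less crowded, the electron-poor alkene was a good acceptor, and the nitrile supported the new metal-carbon bond. The strongly donating phosphines, it reasoned, made the metal less electrophilic and crowded the plane, which pointed to a moderate barrier rather than a very low one. It gave the ether beside the aryl carbon only slight crowding and no strong electronic effect, and it let the remote alcohol and cyclopropyl groups count for little. It judged that a carbon-carbon sigma bond replacing an alkene pi bond made for a clearly downhill step, although the weak contact left between the ipso carbon and the metal limited the gain. It placed the saddle point early to central, with the aryl only a little stretched from the metal, as that group stayed bound while it migrated.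

On to what the calculation found, bond by bond. In the reactant form C3-C1 is 2.64 Å, at the transition state 2.09 Å, in the product form 1.52 Å. On C3-C1 in the transition structure the forecaster said 2.02 Å, which is 0.07 Å too short. Pd5-C3 is 2.06 Å in the reactant form and 2.15 Å at the saddle. On Pd5-C3 in the transition state the forecaster named 2.13 Å, which is 0.02 Å too short. Pd5-C1 is 2.43 Å in the reactant form, 2.37 Å at the transition state and 2.78 Å in the product form. C4-C1 passes from 1.35 Å in the reactant form to 1.41 Å in the transition state and to 1.53 Å in the product form. Pd5-C4 goes from 2.15 Å at the saddle to 2.08 Å in the product form. In the reactant form Pd5-P6 is 2.43 Å, at the saddle point 2.35 Å, in the product form 2.26 Å. In the reactant form Pd5-P2 is 2.31 Å, at the transition state 2.34 Å, in the product form 2.39 Å. The angle C3-Pd5-C4 is 101° in the reactant form and 91° at the saddle. OrbMol v2 imitates ωB97M-V/def2-TZVPD; a small network trained at this level on like steps corrected the electronic energies. Now for the energies. Energies are gas-phase electronic energy, measured from the starting minimum. The step climbs over a 3.9 kcal/mol barrier. The barrier comes from a single initial conformer. The guess for the barrier, 16.0 kcal/mol, was 12.1 kcal/mol too high. The end lies 27.8 kcal/mol below the start. The profile also holds a return barrier of 31.7 kcal/mol. The guess for the end minus the start, -19.0 kcal/mol, proved 8.8 kcal/mol too high.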